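How far apart do the two barriers of one saddle point lie when they are given in two kinds of energy, and which way does the correction run?

Start with the drawing, where an amino group sits on each of three reacting carbons and the fourth reacting carbon is joined to nitrogen by a double bond: `N/[CH:1]=[C:6](/N)[CH2:2]N.[NH:8]=[CH2:3]>>N[CH:1]([CH2:3][NH2:8])/[C:6](N)=[CH:2]\N`. In this step, as in every member of its class, a carbon-carbon bond forms, a hydrogen-nitrogen bond forms, a carbon-hydrogen bond breaks, a carbon-carbon single bond becomes a double bond, a carbon-carbon double bond becomes a single bond and a carbon-nitrogen double bond becomes a single bond; the members are steps that start from two molecules, all from a public data set and recomputed here. Of a structure only the changing bonds, and which of them have an atom in common, decide on membership; 10 non-hydrogen atoms is the largest member's size.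

One molecule is a chain of three carbons in the order C1, C6, C2, with a double bond between C1 and C6 and a single bond between C6 and C2. C1 bears one hydrogen beside its amino group, C6 bears no hydrogen, and C2 bears two hydrogens, one of them H2. The other molecule is an imine: C3 is its methylene end and N8, which bears one hydrogen, is its nitrogen end. C3-C1 forms, joining the two molecules at the end of the chain. C2-H2 breaks and N8-H2 forms, which places H2 on nitrogen. C6-C1 drops to a single bond, C2-C6 rises to a double bond, and C3-N8 drops to a single bond. At the saddle point the reacting atoms form a ring of six atoms: C1, C6, C2, H2, N8 and C3. In the product C1 bears its amino group, one hydrogen and the methylene group C3; N8 on that methylene is now an amino group; and C2, doubly bonded to C6, bears its amino group and one hydrogen.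

In this class two molecules meet at the saddle point; level, geometries and harmonic frequencies: B3LYP-D3(BJ)/def2-SVP; ideal gases, 298.15 K, 1 atm each; barriers count from the separated molecules. A Gibbs free energy of activation adds to the electronic barrier the changes in zero-point energy, thermal enthalpy and, times minus the temperature, entropy. This step's barrier: 20.1 kcal/mol in electronic energy, 31.3 kcal/mol in free energy; the correction is +11.2 kcal/mol. By itself the entropy term is +13.3 kcal/mol: two molecules that moved freely are one unit at the saddle point, and that motion is now vibration. Counted over 34 of the class's steps, the correction has a median of +11.7 kcal/mol; the middle four fifths reach from +10.7 kcal/mol to +12.2 kcal/mol; the step told here lies inside that range. An estimate for a further step of the class: its electronic barrier and 11.7 kcal/mol on top, give or take 1.0 kcal/mol; at least four counted steps in five bear that out. Here: 31.8 kcal/mol by the sum, 31.3 kcal/mol by the calculation: 0.5 kcal/mol apart, inside the margin. B3LYP-D3(BJ)/def2-SVP puts this step's electronic barrier too low: on the same geometries ωB97M-V/def2-TZVP gives 29.2 kcal/mol.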